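Which bonds are made and broken in the step `CC(C)(C)/[CH:7]=[CH:3]/[CH2:8][S@@:4](C)=[O:6]>>CC(C)(C)[C@H:7]([O:6][S:4]C)[CH:3]=[CH2:8]`, and what stands at each reacting atom on the two sides?

C7-O6 has to be made and C8-S4 has to be broken. As drawn, from left to right, this step is a [2,3]-sigmatropic rearrangement of an allylic sulfoxide or selenoxide (the Mislow-Evans type).

The reactant is a sulfoxide with S4 as its stereocentre. S4 carries a methyl group, the oxygen O6 and the methylene carbon C8. C8 is joined to C3, and C3 is bonded to C7 by a double bond drawn trans. C3 carries one hydrogen. C7 carries one hydrogen and a tert-butyl group.

The product is an open-chain molecule with C7 as its stereocentre, and around C7 stand a hydrogen, O6, the tert-butyl group and C3. O6 links C7 to S4, and the methyl group is the other partner of S4. C3 carries one hydrogen and C8 carries two, which makes C8 the methylene end of a terminal alkene.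

In the drawing, C3-C8 rises to a double bond. C7-C3 drops to a single bond. S4-O6 drops to a single bond.

By reaction energy is meant the difference between the reactant and the product, each at its lowest located minimum; both levels are run on one set of geometries, from B3LYP-D3(BJ)/def2-SVP; electronic energies in the gas phase are used throughout. From B3LYP-D3(BJ)/def2-SVP to B3LYP-D3(BJ)/def2-TZVP this step's reaction energy goes from -9.7 kcal/mol to 3.0 kcal/mol, a shift of +12.7 kcal/mol; so the reaction energy changes sign with the level. Among the 139 steps counted for this class, the median shift is +11.6 kcal/mol, with eight of ten between +6.5 kcal/mol and +13.0 kcal/mol; among those counted, this step lies inside that span. For a further step of this class, the class's rule gives its reaction energy at B3LYP-D3(BJ)/def2-TZVP as the one at B3LYP-D3(BJ)/def2-SVP plus 11.6 kcal/mol; the margin is 5.1 kcal/mol, that span's farthest reach from its median; the margin tells how well the one level can stand in for the other in this class, not how accurate either is. This step by the rule: -9.7 kcal/mol plus 11.6 kcal/mol comes to 1.9 kcal/mol; at B3LYP-D3(BJ)/def2-TZVP the calculation gives 3.0 kcal/mol, 1.1 kcal/mol away, inside the margin.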